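What first struck the forecaster in `C[N+:1](=[CH2:5])[CH2-:9].CN(C)C(=O)C[C:6]#[CH:2]>>CN(C)C(=O)C[C:6]1=[CH:2][CH2:5][N:1](C)[CH2:9]1` was that a three-atom dipole should add across a triple bond and close a ring in one event. As drawn, from left to right, this step is a 1,3-dipolar cycloaddition of an azomethine ylide to an alkyne. Partner A is `[CH2:5]=[N+:1]([CH2-:9])C`, which bears N1, C5 and C9, and partner B is `[CH:2]#[C:6]CC(=O)N(C)C`, which bears C2 and C6.

What can be read off the drawing before any estimate? N1 carries a methyl group and joins C5 and C9, the two carbon ends of partner A. In partner B the triple bond runs between C2 and C6. C2 bears only hydrogen, while C6 bears a methylene that leads on to the dimethylamide group. Two bonds form, C5-C2 and C9-C6, and the product holds a five-membered ring of N1, C5, C2, C6 and C9.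

How high should the climb be? The forecaster reasoned that neither end of the dipole carries a stabilizing group. It reasoned that the methylene cuts the amide off from the triple bond. To the forecaster, this meeting of a plain dipole and a plain alkyne should mean a low electronic barrier. It argued that forming two bonds at once from a complex should cost entropy. It argued that bending the linear alkyne should cost energy as well. It expected these two costs to place the free energy barrier clearly above the electronic one, but it was mistaken to count the bending cost here, as that is already part of the electronic barrier.

Which forming bond should run ahead? The forecaster judged the two carbon ends of the dipole to be nearly equivalent electronically, so it expected the substituents to decide the matter. It reasoned that the pairing at C2 should advance further, with only hydrogen on that carbon. C5-C2 should be the shorter forming bond and C9-C6 should be the longer one.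

And where on the path should the top lie? The forecaster reasoned that turning a triple bond and a charge-separated dipole into two new sigma bonds and a ring should be strongly exothermic. It concluded that the transition state should come early, with both forming bonds still long.

Each of these questions now needs a number. For the energies, the level is ωB97M-V/def2-TZVP//B3LYP-D3(BJ)/def2-SVP in the gas phase, the energies are given in free energy (low modes after Grimme, 1 atm) and a barrier is counted from the complex of the two partners, unless something else is named. How high is the climb? The calculation arrives at a barrier that comes to 6.6 kcal/mol in free energy (low modes after Grimme, 1 atm) above the complex of the two partners at ωB97M-V/def2-TZVP//B3LYP-D3(BJ)/def2-SVP in the gas phase. The blind forecast of 17.0 kcal/mol for the barrier in free energy (low modes after Grimme, 1 atm) above the complex of the two partners at ωB97M-V/def2-TZVP//B3LYP-D3(BJ)/def2-SVP in the gas phase came out 10.4 kcal/mol too high.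

What does reaching the top cost each partner, and what comes back? The electronic distortion energy of partner B at B3LYP-D3(BJ)/def2-SVP in the gas phase, 5.8 kcal/mol, is larger than that of partner A, 3.5 kcal/mol. The same structure also carries an electronic interaction energy of -14.2 kcal/mol between the two distorted partners at the transition state at B3LYP-D3(BJ)/def2-SVP in the gas phase. And how much does the whole step deliver? The computed path closes with a reaction energy that comes to -74.8 kcal/mol in free energy (low modes after Grimme, 1 atm) between the minima at the two ends of the path at ωB97M-V/def2-TZVP//B3LYP-D3(BJ)/def2-SVP in the gas phase.

Next comes the geometry at the top. How long is the new contact at C2? The optimised structure has a C5-C2 distance of 2.55 Å at the transition state. The forecast of 2.22 Å for C5-C2 came out 0.33 Å too short. And the contact at C6? Here the structure shows a C9-C6 distance of 2.55 Å. The forecast of 2.38 Å for C9-C6 came out 0.17 Å too short. For a yardstick, the ring in the product closes with a C5-C2 distance of 1.50 Å at the product end of the path and a C9-C6 distance of 1.51 Å.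

One measure has to be fixed now: by bond order is meant the Wiberg bond order in the IAO basis, by charge the IAO charge, at B3LYP-D3(BJ)/def2-SVP. How much bonding has developed in the new contacts? The calculation assigns C5-C2 with a bond order of 0.20 at the transition state and C9-C6 with a bond order of 0.18. The bonds already present in the partners show C5-N1 with a bond order of 1.35, N1-C9 with a bond order of 1.36 and C2-C6 with a bond order of 2.66. Measured against the whole change, C5-C2 stands at 18% of its change in bond order, and C9-C6 stands at 17% of its change in bond order. Does one new bond outrun the other? C5-C2 and C9-C6 are about equally far along at the transition state. Does the path fall into parts? The path has a single stage, and along the path C5-C2 and C9-C6 change together.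

One question remains, the place of the top on the path. On average the two forming bonds stand at 18% of their change in bond order at the transition state, and the blind forecast that the transition state would be early holds: the saddle point is early.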